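`N#Cc1cccc([C@@H:4]([O:8][CH:3]=[CH2:6])[CH:2]=[CH2:9])c1`

The ring of atoms in which the bonds change has six members at the saddle point of this step, O8, C3, C6, C9, C2 and C4, and the calculation finds it in a chair shape: `N#Cc1cccc([C@@H:4]([O:8][CH:3]=[CH2:6])[CH:2]=[CH2:9])c1>>N#Cc1cccc(/[CH:4]=[CH:2]/[CH2:9][CH2:6][CH:3]=[O:8])c1`. The reactant `[CH2:6]=[CH:3][O:8][C@@H:4]([CH:2]=[CH2:9])c1cccc(C#N)c1` is an allyl vinyl ether, and in it these six atoms form an open chain. Read from one end, C6 is a methylene end joined by a double bond to C3. C3 carries O8, and O8 is joined to C4. C4 is the stereocentre of the reactant: it bears a hydrogen, an aryl ring and C2. C2 is joined by a double bond to C9, the second methylene end. The aryl ring carries a cyano group meta to C4, and neither the ring nor the cyano group takes part in the bond changes.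

The two methylene ends, C6 and C9, stand at opposite ends of the chain, and O8-C4 is the bond at its centre. This is the pattern of a Claisen rearrangement. C6-C9 forms and O8-C4 breaks in the same step. The two double bonds of the chain are given up: C6-C3 drops to a single bond, and C2-C9 drops to a single bond. Two new double bonds appear in their place: C3-O8 rises to a double bond, and C4-C2 rises to a double bond. The product `N#Cc1cccc(/[CH:4]=[CH:2]/[CH2:9][CH2:6][CH:3]=[O:8])c1` is therefore an aldehyde, with C3 as its carbonyl carbon and O8 as its oxygen. C4 is now an alkene carbon bearing the aryl ring, and the drawn alkene C4-C2 is trans. Two methylene groups, C9 and C6, link C2 to C3. How high is the barrier to this reorganisation, and how far does that height differ from one setting of the calculation to another?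

Each number in a solvent rests on single points at the gas-phase geometries, in electronic energy at B3LYP-D3(BJ)/def2-SVP, and is set against the gas phase; the barrier is counted from the minimum at the reactant end of the path; up to 0.5 kcal/mol counts as about the same. For the passage through the chair, the calculation finds a barrier of 22.9 kcal/mol in the gas phase. In the conductor-like model acetonitrile lowers the barrier by 1.5 kcal/mol and toluene lowers it by 0.8 kcal/mol. In SMD acetonitrile lowers the barrier by 1.6 kcal/mol and toluene lowers it by 1.1 kcal/mol. The conductor-like model and SMD lie within 0.5 kcal/mol of each other in the barrier, for each solvent. Charges are IAO charges. The labelled atoms are the vinyl carbons C3 and C6, the ether oxygen O8 and the allyl carbons C4, C2 and C9, where C6-C9 forms, O8-C4 breaks, C3-O8 and C4-C2 rise to double bonds, and C6-C3 and C2-C9 drop to single bonds. Signs aside, the labelled atoms bear about as much charge at the transition state as at the reactant end of the path. In every 100 steps computed alike whose labelled atoms bear about as much charge, signs aside, at the transition state, acetonitrile in the conductor-like model lowers the barrier in 54, raises it in 13 and leaves it about the same in 33: this step belongs to the 54 with the lower barrier; in SMD acetonitrile lowers this step's barrier.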